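`C=[C:3]([C:4](N)=O)/[C:5](N)=[N:9]/C`

The bonds change inside a ring of four atoms at the saddle point: C3, C4, N9 and C5. In the reactant `C=[C:3]([C:4](N)=O)/[C:5](N)=[N:9]/C` the carbon C3 carries the amide carbon C4 and is joined to C5, which in turn holds the imine nitrogen N9 with its methyl group.

What has to happen on the way to `C=[C:3]=[C:5](N)[N:9](C)[C:4](N)=O`? The amide group moves from carbon to nitrogen. C4-N9 forms and C4-C3 breaks. C5-C3 rises to a double bond, so that C3 now stands in the middle of two cumulated double bonds, and C5-N9 drops to a single bond. Four bonds change, and each of them is an edge of the same small ring.

At which level were the structures found? The saddle point and the minima on both sides of it were optimised at B3LYP-D3(BJ)/def2-SVP in the gas phase. Every other level named below is a single point on those geometries.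

How high is the climb, and how does the number move when the level is changed while the structures stay as they are? A convention comes ahead of any number: energies are given in electronic energy at B3LYP-D3(BJ)/def2-SVP in the gas phase, unless something else is named, and a barrier is counted from the minimum at the reactant end of the path.

What does the geometry's own level give for the migration of the amide group? The calculation gives a barrier of 59.1 kcal/mol in electronic energy above the minimum at the reactant end of the path at B3LYP-D3(BJ)/def2-SVP in the gas phase.

What do the other levels give, taken one functional after another? The calculation finds that, with the saddle point and the minima on both sides kept as optimised at B3LYP-D3(BJ)/def2-SVP, the barrier in electronic energy above the minimum at the reactant end of the path in the gas phase comes to 58.8 kcal/mol at B3LYP/def2-SVP, 59.6 kcal/mol at M06-2X/def2-TZVP, 59.0 kcal/mol at ωB97M-V/def2-TZVP and 59.1 kcal/mol at B3LYP-D3(BJ)/def2-SVP.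

Where does the product end of the path lie? The geometry's own level gives a reaction energy of 23.9 kcal/mol in electronic energy between the minima at the two ends of the path at B3LYP-D3(BJ)/def2-SVP in the gas phase. The same functional with its dispersion term taken away gives a reaction energy of 23.5 kcal/mol in electronic energy between the minima at the two ends of the path at B3LYP/def2-SVP//B3LYP-D3(BJ)/def2-SVP in the gas phase. The next functional, with its own basis set, gives a reaction energy of 21.8 kcal/mol in electronic energy between the minima at the two ends of the path at M06-2X/def2-TZVP//B3LYP-D3(BJ)/def2-SVP in the gas phase. The remaining one gives a reaction energy of 23.4 kcal/mol in electronic energy between the minima at the two ends of the path at ωB97M-V/def2-TZVP//B3LYP-D3(BJ)/def2-SVP in the gas phase.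

What does the dispersion term alone do to the barrier? According to the calculation, at B3LYP-D3(BJ)/def2-SVP, in electronic energy, the D3(BJ) dispersion term moves the barrier, counted from the minimum at the reactant end of the path, by 0.3 kcal/mol, which counts as about the same.

How does the barrier shift against the geometry's own level when the functional and the basis set are both exchanged? For the one functional, going from B3LYP-D3(BJ)/def2-SVP to M06-2X/def2-TZVP//B3LYP-D3(BJ)/def2-SVP, in electronic energy in the gas phase, moves the barrier, counted from the minimum at the reactant end of the path, by 0.5 kcal/mol, which counts as about the same.

And for the other? There, going from B3LYP-D3(BJ)/def2-SVP to ωB97M-V/def2-TZVP//B3LYP-D3(BJ)/def2-SVP, in electronic energy in the gas phase, moves the barrier, counted from the minimum at the reactant end of the path, by 0.2 kcal/mol, which counts as about the same.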